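`C=[C:4](C)[C:1]#N.O[NH2:6]`

The bonds to be made are C4-H6 and C1-N6, the bonds to be broken are N6-H6 and C4-C1, and you see all of them in the drawn reaction: `C=[C:4](C)[C:1]#N.O[NH2:6]>>C=[CH:4]C.N#[C:1][NH:6]O`. The bonds that change in this step: a carbon-hydrogen bond forms, a carbon-nitrogen bond forms, a carbon-carbon bond breaks and a hydrogen-nitrogen bond breaks; the members of its class, steps that start from two molecules, drawn from a public data set and recomputed here, share this pattern. Membership goes by the changing bonds and by which of them share an atom, not by what else the molecules bear; the largest member has 10 non-hydrogen atoms.

What are the two molecules? One is methacrylonitrile. Its C4 is an alkene carbon: it carries a methylene end through a double bond, a methyl group, and C1, the carbon of the cyano group. The other is hydroxylamine, whose N6 carries a hydroxyl group, H6 and a second hydrogen. Neither molecule has a formal charge on any atom.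

What does each reacting atom exchange? H6 changes partner: N6-H6 breaks and C4-H6 forms. The cyano carbon changes partner as well: C4-C1 breaks and C1-N6 forms. And where are the four reacting atoms at the saddle point? They form a ring of four atoms, with C4 joined to C1, C1 to N6, N6 to H6 and the former H6 to C4.

What is new in the products? You get propene, in which C4 now bears the former H6, and a cyanamide, in which N6 now bears the cyano group beside its hydroxyl group and one hydrogen.

The two barriers are taken from the separated molecules; one level serves throughout, B3LYP-D3(BJ)/def2-SVP, for geometries and harmonic frequencies too; free energies are for ideal gases at 1 atm each, 298.15 K; in this class two molecules meet at the saddle point. Zero-point energy, thermal enthalpy and entropy all change on the way up; the first two changes, and minus the temperature times the third, make the electronic barrier a free energy of activation. For this step the calculation gives 80.3 kcal/mol in electronic energy and 89.0 kcal/mol in free energy: its correction is +8.7 kcal/mol. At the saddle point the two partners travel and tumble as one body; the free motion that is lost shows in the entropy term, +12.3 kcal/mol by itself. 88 of this class's steps give a median correction of +9.7 kcal/mol; their middle four fifths span +8.3 kcal/mol to +11.2 kcal/mol; the step told here lies inside that range. A margin of 1.5 kcal/mol around the electronic barrier plus 9.7 kcal/mol took in at least four in five of these steps: keep it for a further step. Here: 90.0 kcal/mol by the sum, 89.0 kcal/mol by the calculation: 1.0 kcal/mol apart, inside the margin. B3LYP-D3(BJ)/def2-SVP puts this step's electronic barrier too low: on the same geometries ωB97M-V/def2-TZVP gives 90.9 kcal/mol.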